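`[H]/N=[C:5](\C)[NH:7][N:2]=[O:6]`

Notes to self, starting with the drawn reactant: `[H]/N=[C:5](/[NH:7][N:2]=O)[CH3:8]`. C5 carries three groups: an imine nitrogen with its hydrogen, the methyl carbon C8, and N7. N7 bears one hydrogen and is bonded onward to N2, and N2 carries a double bond to an oxygen, labelled O6 in the second channel. So the methyl group and the nitroso group sit on neighbouring positions, with C5 and N7 between them.

Two channels share this reactant. Channel 1 is drawn as `[H]/N=[C:5](/[NH:7][N:2]=O)[CH3:8]>>O=[N:2][CH3:8].N=[C:5]=[NH:7]`. Here C8-N2 forms, C8-C5 and N7-N2 break, and N7-C5 rises to a double bond. The product side is two molecules, `CN=O` and `N=C=N`. At the saddle point the reacting atoms form a ring of four atoms.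

Channel 2 is drawn as `[H]/N=[C:5](\C)[NH:7][N:2]=[O:6]>>[H]/N=[C:5](C)/[N+:2]([O-:6])=[N:7]\[H]`. Here C5-N2 forms and N7-C5 breaks, while N2-O6 drops to a single bond and N7-N2 rises to a double bond. The product side is one molecule, `[H]/N=[C:5](C)/[N+:2]([O-:6])=[N:7]\[H]`, with the methyl group on C5 as in the reactant and formal charges on N2 and O6. At the saddle point three of the four labelled atoms form a ring, and a bond that changes lies outside it.

Now the forecast, made from the structures alone. The forecaster reasoned that a methyl group would migrate badly, with no lone pair or pi system to bridge with. The forecaster pictured a saddle point holding a breaking carbon-carbon bond and a forming carbon-nitrogen bond over a wide span. For channel 2 the forecaster pictured a narrow shift of N2. It reasoned that the lone pair on N2 and the polarised nitrogen-oxygen bond should allow a bridged saddle point. It expected charge to spread onto the oxygen. The forecaster judged that channel 2 would have the lower barrier, and it put a number on the gap.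

What follows is electronic energy at B3LYP-D3/TZVP in the gas phase wherever nothing else is named, with each barrier counted from the reactant as the data set optimised it on its own. The energies are the RGD1 data set's own, at B3LYP-D3/TZVP; the set assigned each saddle point to its reaction with a trained classifier and reports no path followed from any of them at a DFT level; bond orders and charges are ours, at B3LYP-D3(BJ)/def2-SVP on the data set's geometries.

The blind forecast that channel 2 would have the lower barrier holds: the barrier in electronic energy at B3LYP-D3/TZVP in the gas phase (above the reactant as the data set optimised it on its own) on channel 2, 75.2 kcal/mol, is lower than that on channel 1, 77.4 kcal/mol. As for the size of the separation, the blind forecast of 15.0 kcal/mol for the gap by which channel 2 would lie below the other, both barriers taken in electronic energy at B3LYP-D3/TZVP in the gas phase (above the reactant as the data set optimised it on its own), came out 12.8 kcal/mol too large. In the calculation, the barrier in electronic energy at B3LYP-D3/TZVP in the gas phase (above the reactant as the data set optimised it on its own) of channel 2 lies 2.2 kcal/mol below that of channel 1. No winner is named among these channels: the data set holds further channels from this reactant that are not told here.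

Next, the saddle points themselves. Bond orders are Wiberg bond orders in the IAO basis and charges are IAO charges, at B3LYP-D3(BJ)/def2-SVP on the data set's geometries.

Take channel 1, with its three bonds that form or break. The optimised structure has C8-N2 at 2.19 Å and C8-C5 at 2.14 Å and N7-N2 at 1.89 Å at the transition state of channel 1. Setting these side by side, C8-C5 is further along than C8-N2 at the transition state of channel 1, and at the transition state of channel 1, C8-N2 is less advanced than N7-N2. The two bonds that break compare directly: C8-C5 and N7-N2 are about equally far along at the transition state of channel 1.

Turning to channel 2, the computed saddle point has C5-N2 at 1.88 Å and N7-C5 at 2.03 Å at the transition state of channel 2. On each bond's share of its change: at the transition state of channel 2, C5-N2 is less advanced than N7-C5.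

Placing each saddle point as a whole between its two sides: the transition state is central in both channels.

Last come the product sides, two molecules in channel 1 and one in channel 2. The reaction energy in electronic energy at B3LYP-D3/TZVP in the gas phase (between the molecules of the two sides, each as the data set optimised it on its own) on channel 2, 17.3 kcal/mol, is lower than that on channel 1, 24.9 kcal/mol.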